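The first reactant, `[H]/[N:9]=[C:1](\O)[C:7]#[CH:3]`, carries three groups on its central carbon C1: a hydroxyl group, the imine nitrogen N9 with one hydrogen of its own, and the alkyne carbon C7. C7 is triply bonded to C3, which is the terminal carbon and bears a single hydrogen. N9, C1, C7 and C3 thus make up an unbroken chain of four atoms with a double bond at one end and a triple bond at the other. The second reactant is `[H][H]`, made of Ha and Hb. In the product `[CH2:3]=[C:7]=[C:1]([NH2:9])O` each end of the chain has taken up one hydrogen atom. N9-Ha forms and C3-Hb forms, while Ha-Hb breaks. Within the chain, C1-N9 drops to a single bond, C1-C7 rises to a double bond, and the triple bond C3-C7 is drawn as a double bond in the product, so that C1, C7 and C3 become a cumulated pair of double bonds with the hydroxyl and amino groups both on C1. The whole change reads `[H]/[N:9]=[C:1](\O)[C:7]#[CH:3].[H][H]>>O[C:1](=[C:7]=[CH2:3])[NH2:9]`. With the two hydrogen atoms spanning the chain ends, the reacting atoms form a ring of six atoms at the transition state.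

From the structures alone, a forecaster expected a single passage, because it thought that the breaking hydrogen molecule would have nowhere to stop on the way. The forecaster reasoned that the lone pair on nitrogen should be the basic site and that the conjugated chain ending at C3 should be short of electrons. It reasoned that the hydrogen molecule would split unevenly, with Ha going to N9 as a proton first and Hb then passing to C3 as a hydride. The hydroxyl group was thought to soften this polarity, but the nitrogen end was still expected to lead. The forecaster argued that the cost should be considerable, since the bond between the two hydrogen atoms would have to be largely broken before the new bonds repay it. It pictured the transition state in the middle of the path, with the old bond partly broken and both new bonds partly made.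

Two conventions come before the numbers. For the energies, the level is B3LYP-D3(BJ)/def2-SVP in the gas phase and the energies are given in electronic energy, unless something else is named; a barrier is counted from the complex of the two partners. For the bonds, by bond order is meant the Wiberg bond order in the IAO basis, by charge the IAO charge.

The path is followed from the reactant end, and the thing to look at is the distance of each hydrogen atom from its chain end, set beside the bond that joins the two hydrogen atoms. In the calculation, 24% into the stretch of the path in which the bonds change, the electronic energy at B3LYP-D3(BJ)/def2-SVP in the gas phase stands at 23.3 kcal/mol above the complex of the two partners; C3-Hb is 2.03 Å long (bond order 0.06), N9-Ha is 1.80 Å long (0.11), Ha-Hb is 0.78 Å long (0.85). The same distances are then inspected close to the product end, where 97% into that stretch the energy stands at -2.9 kcal/mol; C3-Hb is 1.18 Å long (bond order 0.88), N9-Ha is 1.04 Å long (0.84), Ha-Hb is 1.53 Å long (0.04).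

Between these two points lies the top of the profile. The computed path has a barrier in electronic energy above the complex of the two partners at B3LYP-D3(BJ)/def2-SVP in the gas phase that comes to 31.3 kcal/mol. A single-point energy on the same geometries yields a barrier in electronic energy above the complex of the two partners at ωB97M-V/def2-TZVP//B3LYP-D3(BJ)/def2-SVP in the gas phase that comes to 37.7 kcal/mol. As to the height, the blind forecast of 42.0 kcal/mol for the barrier in electronic energy above the complex of the two partners at B3LYP-D3(BJ)/def2-SVP in the gas phase came out 10.7 kcal/mol too high.

Which of the two new bonds moves ahead of the other? On the sequence of the two chain ends: the blind forecast that N9-Ha would change before C3-Hb along the path does not hold: along the path N9-Ha and C3-Hb change together. Where does the top stand among the bond changes? The forecast that the transition state would be central does not hold: judged by how far the bond changes have come, the transition state is early. The number of stages remains, and here the forecast that the path would run in one stage holds: along the path the bonds change in one stage.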